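Notes to self on what "the barrier" means for this step. Groups first, in the reaction as drawn, `[CH:5]#[N+:4][NH-:1].C/[CH:7]=[CH:3]/CC#N>>C[C@H:7]1[CH:5]=[N:4][NH:1][C@@H:3]1CC#N`: C7 carries a methyl group and C3 carries a cyanomethyl group, which puts the cyano group one carbon away from the alkene. On the other partner, C5 is a terminal carbon with one hydrogen, N4 in the middle has the formal positive charge, and N1 has one hydrogen and the formal negative charge. The step drawn here, read from left to right, is a 1,3-dipolar cycloaddition of a nitrile imine to an alkene. Two bonds form, C5-C7 and N1-C3, and a ring of five atoms closes. C7-C3 drops to a single bond, and C5-N4 drops from a triple to a double bond.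

The forecaster thought the parent nitrile imine would be very reactive with a small frontier gap. It reasoned that the methyl group would donate weakly and that the saturated carbon would insulate the cyano group from the pi bond. It expected a further cost from bending the dipole out of linearity. The forecaster reasoned that two strong sigma bonds would replace a carbon-carbon pi bond and the weaker pi component of the dipole. It concluded that the step would run downhill.

Time for numbers: unless the sentence names something else, read every energy as electronic energy at ωB97M-V/def2-TZVP on geometries from B3LYP-D3(BJ)/def2-SVP in the gas phase and every barrier as measured from the separated molecules. The calculation gives a barrier that comes to 8.7 kcal/mol above the separated molecules, in electronic energy at ωB97M-V/def2-TZVP//B3LYP-D3(BJ)/def2-SVP in the gas phase. On the height of this saddle point, the blind forecast of 12.0 kcal/mol for the barrier in electronic energy above the separated molecules at ωB97M-V/def2-TZVP//B3LYP-D3(BJ)/def2-SVP in the gas phase lies 3.3 kcal/mol over the calculated value.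

Now the zero. The two partners also form a complex at the reactant end of the path, which offers a second place to count from. That zero gives a barrier that comes to 12.0 kcal/mol above the complex of the two partners, in electronic energy at ωB97M-V/def2-TZVP//B3LYP-D3(BJ)/def2-SVP in the gas phase. The level used for the geometries has its own pair of zeros to compare. There, counted from the complex of the two partners the barrier in electronic energy at B3LYP-D3(BJ)/def2-SVP in the gas phase is 4.6 kcal/mol higher than counted from the separated molecules. The depth of the complex is no sharp number here: in a double-zeta basis close partners borrow each other's basis functions, and that lowers both the complex and the transition state by a few kcal/mol against the separated molecules.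

Next question: what happens when only the method for the energy is swapped? Side by side, keeping the structures of the saddle point and of the minima on both sides as B3LYP-D3(BJ)/def2-SVP gave them, the barrier in electronic energy above the separated molecules in the gas phase is 5.3 kcal/mol at B3LYP-D3(BJ)/def2-SVP, 10.0 kcal/mol at M06-2X/def2-TZVP, 6.7 kcal/mol at PBE0-D3(BJ)/def2-TZVP, 10.3 kcal/mol at ωB97X-D/def2-TZVP and 8.7 kcal/mol at ωB97M-V/def2-TZVP. Read as shifts, with B3LYP-D3(BJ)/def2-SVP as the reference, M06-2X/def2-TZVP//B3LYP-D3(BJ)/def2-SVP gives a barrier, counted from the separated molecules, that is 4.7 kcal/mol higher, in electronic energy in the gas phase. The next functional comes in here: with B3LYP-D3(BJ)/def2-SVP as the reference, PBE0-D3(BJ)/def2-TZVP//B3LYP-D3(BJ)/def2-SVP gives a barrier, counted from the separated molecules, that is 1.4 kcal/mol higher, in electronic energy in the gas phase. Third in the row, with B3LYP-D3(BJ)/def2-SVP as the reference, ωB97X-D/def2-TZVP//B3LYP-D3(BJ)/def2-SVP gives a barrier, counted from the separated molecules, that is 5.0 kcal/mol higher, in electronic energy in the gas phase.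

Continuum media go last. For the first model, the barrier, counted from the separated molecules, rises by 2.3 kcal/mol on the way from the gas phase into a conductor-like polarizable continuum model of acetonitrile, at B3LYP-D3(BJ)/def2-SVP, in electronic energy. The second model of that solvent adds its own entry: the barrier, counted from the separated molecules, rises by 1.6 kcal/mol on the way from the gas phase into the SMD (solvation model based on density) continuum model of acetonitrile, at B3LYP-D3(BJ)/def2-SVP, in electronic energy. Over in the other solvent, the barrier, counted from the separated molecules, rises by 1.3 kcal/mol on the way from the gas phase into a conductor-like polarizable continuum model of toluene, at B3LYP-D3(BJ)/def2-SVP, in electronic energy. Its second model closes the row: the barrier, counted from the separated molecules, moves by 0.5 kcal/mol on the way from the gas phase into the SMD (solvation model based on density) continuum model of toluene, at B3LYP-D3(BJ)/def2-SVP, in electronic energy: the two values count as about the same.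

Finally, where the step leads. The path ends with a -64.5 kcal/mol reaction energy between the minima at the two ends of the path, in electronic energy at ωB97M-V/def2-TZVP//B3LYP-D3(BJ)/def2-SVP in the gas phase. The calculation also holds a -58.2 kcal/mol reaction energy between the minima at the two ends of the path, in electronic energy at B3LYP-D3(BJ)/def2-SVP in the gas phase. Next comes a -67.8 kcal/mol reaction energy between the separate, relaxed molecules of the two sides, in electronic energy at ωB97M-V/def2-TZVP//B3LYP-D3(BJ)/def2-SVP in the gas phase. The blind forecast of -47.0 kcal/mol for the reaction energy in electronic energy between the separate, relaxed molecules of the two sides at ωB97M-V/def2-TZVP//B3LYP-D3(BJ)/def2-SVP in the gas phase lies 20.8 kcal/mol over the calculated value.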